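The forecaster's first thought on seeing `c1ccc([N+:1](=[CH2:3])[O-:7])cc1.CC(=O)N[CH:6]=[CH2:5]>>CC(=O)N[C@@H:6]1[CH2:3][N:1](c2ccccc2)[O:7][CH2:5]1` was of the substituents: the acetamido nitrogen on C6 should push electron density toward the terminal carbon C5. As drawn, from left to right, this step is a 1,3-dipolar cycloaddition of a nitrone to an alkene. Partner A is `[CH2:3]=[N+:1]([O-:7])c1ccccc1`, which bears N1, C3 and O7, and partner B is `[CH2:5]=[CH:6]NC(C)=O`, which bears C5 and C6.

What can be read off the drawing is plain. N1 carries the phenyl group and is bonded to C3 and O7, while C6 carries the acetamido group and C5 is the methylene end. C3-C6 forms and O7-C5 forms, closing a five-membered ring of N1, O7, C5, C6 and C3.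

What should one expect from the structures alone? With electron density pushed toward C5, the alkene should be nucleophilic at that end. The forecaster reasoned that the natural pairing for such an alkene would join C3 to C5. The bonds as drawn join C3 to C6 and O7 to C5. The forecaster judged this a mismatched pairing, since C5 would then face the electron-rich oxygen. That mismatch should add to the barrier, and the forecaster expected a further cost from the entropy lost when two molecules come together. For the geometry, the forecaster argued that C3 would be the electrophilic end of the dipole and, probably mistakenly, that C6 would be somewhat electron-rich (in an enamide that carbon is the electron-poorer end of the alkene). It concluded that C3-C6 should be the shorter forming bond and O7-C5 the longer. The forecaster concluded that the transition state would be central, roughly midway between reactants and product.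

So much for expectation. What has to be known now is the height of the climb, and a height needs a stated basis. Energies are given in free energy (low modes after Grimme, 1 M) at ωB97M-V/def2-TZVP//B3LYP-D3(BJ)/def2-SVP in the gas phase and a barrier is counted from the separated molecules, unless something else is named. Before any height, which frontier orbitals of the two partners face each other most closely? The gap from the HOMO of partner A to the LUMO of partner B at B3LYP-D3(BJ)/def2-SVP, 5.9 eV, is larger than the gap from the HOMO of partner B to the LUMO of partner A at B3LYP-D3(BJ)/def2-SVP, 4.7 eV.

A barrier has two sides to its account: what the partners pay to reach the shape of the saddle point, and what they get back from each other. What does the bending cost? The electronic distortion energy of partner A at B3LYP-D3(BJ)/def2-SVP in the gas phase, 13.3 kcal/mol, is larger than that of partner B, 10.5 kcal/mol. And what comes back? The calculation sets against this an electronic interaction energy of -20.8 kcal/mol between the two distorted partners at the transition state at B3LYP-D3(BJ)/def2-SVP in the gas phase. The 13.3 kcal/mol of electronic energy to distort partner A, the 10.5 kcal/mol of electronic energy to distort partner B and the electronic interaction energy of -20.8 kcal/mol between them add up to the barrier of 3.0 kcal/mol in electronic energy above the separated molecules at B3LYP-D3(BJ)/def2-SVP in the gas phase.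

That account leaves the free energy still to be asked for. How high is the climb once it is counted that way? The calculation arrives at a barrier of 22.6 kcal/mol at ωB97M-V/def2-TZVP//B3LYP-D3(BJ)/def2-SVP in the gas phase, in free energy (low modes after Grimme, 1 M), above the separated molecules. The blind forecast of 27.0 kcal/mol for the barrier in free energy (low modes after Grimme, 1 M) above the separated molecules at ωB97M-V/def2-TZVP//B3LYP-D3(BJ)/def2-SVP in the gas phase was 4.4 kcal/mol too high.

By what route does the system cross, and where does it end up? The path runs in one stage. Across the whole step the calculation gives a -20.4 kcal/mol reaction energy at ωB97M-V/def2-TZVP//B3LYP-D3(BJ)/def2-SVP in the gas phase, in free energy (low modes after Grimme, 1 M), between the separate, relaxed molecules of the two sides.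

Now the geometry at the saddle point. How far apart are the atoms that must bond? The optimised structure has C3-C6 at 2.12 Å at the transition state. The forecast of 2.18 Å for C3-C6 was 0.06 Å too long, which counts as a hit. The oxygen end needs its own check, and here the structure shows O7-C5 at 2.13 Å. The forecast of 2.30 Å for O7-C5 was 0.17 Å too long. What do these distances have to be held against? The finished ring has C3-C6 at 1.54 Å at the product end of the path and O7-C5 at 1.45 Å.

Distances alone leave open how much bonding is present, and that needs a measure of its own. By bond order is meant the Wiberg bond order in the IAO basis, by charge the IAO charge, at B3LYP-D3(BJ)/def2-SVP. At the saddle point the new bonds show a C3-C6 bond order of 0.41 at the transition state and an O7-C5 bond order of 0.35. What of the bonds that the partners brought with them? There the calculation has a C3-N1 bond order of 1.31, a C6-C5 bond order of 1.47 and an N1-O7 bond order of 1.20.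

How much of the whole change do those figures stand for? C3-C6 has made 42% of its change in bond order, and O7-C5 has made 37% of its change in bond order. The two forming bonds have made 39% of their change in bond order on average. How evenly do the two new bonds share the work? The calculation reports a synchronicity of 0.93 at the transition state. Concerning the position of the saddle point along the path, the blind forecast that the transition state would be central does not hold: the transition state is early.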